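`C/[N:11]=[C:5](\C)[CH:4]=[CH2:6]` is the starting material of the first reaction, and `[H]/N=[CH:7]\[CH:2]=O` and `C/[CH:8]=[CH:10]\N` are the two starting materials of the second reaction.

I take the single molecule to begin with. It is an imine with a vinyl group attached to the imine carbon. N11 carries a methyl group and is double-bonded to C5. C5 carries a methyl group of its own and is single-bonded to C4. C4 is double-bonded to C6, a methylene carbon at the end of the chain. Read from one end to the other, the backbone is nitrogen, carbon, carbon, carbon, with two double bonds and one single bond between them.

The product is `C[N:11]1[CH2:6][CH:4]=[C:5]1C`. It holds a ring of four atoms, one nitrogen and three carbons. The two ends of the chain have met, and C6-N11 forms. Around the backbone the double bonds shift. C5-N11 drops to a single bond, C5-C4 rises to a double bond, and C4-C6 drops to a single bond. Both methyl groups remain where they were, one on N11 and one on C5. What is there at the end and was absent at the start is a cyclic amine with one double bond inside the ring. What has gone is the imine and the open vinyl end. Every atom of the starting material is still in the product.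

The second reaction takes two partners. One of them has two carbons, each double-bonded to a heteroatom. C7 is an imine carbon whose nitrogen bears a hydrogen, and C2 is an aldehyde carbon. C7 and C2 are joined directly by a single bond. The other partner is an alkene whose double-bonded carbons are C8 and C10. C8 bears a methyl group and C10 bears an amino group.

The product is `[H]/N=[CH:7]\[CH:10](N)[CH:8](C)[CH:2]=O`. C10-C7 forms and C8-C2 forms. C2-C7 breaks, and C10-C8 drops to a single bond. The two alkene carbons now lie between the imine carbon and the aldehyde carbon. The imine and the aldehyde are both still there, untouched as functional groups, but they stand at the two ends of a chain of four carbons. The amino group and the methyl group sit on the two middle carbons. The product is an open chain.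

Now the two reactions side by side, read off the drawings. In both, four labelled atoms carry all the change, and in both the reacting atoms form a ring of four atoms at the transition state. Both involve an imine and a carbon-carbon double bond that ends up single. The differences are many. The ring closure keeps its four-membered ring in the product, while the insertion ends with an open chain. The ring closure makes a carbon-nitrogen bond. The insertion makes two carbon-carbon bonds and gives up one. The imine is used up in the ring closure and is kept in the insertion. Oxygen and a free amino group appear in the insertion alone. On the count of molecules and on hydrogen, the second reaction starts from two molecules, the first reaction from one; in neither is a hydrogen among the atoms whose bonds form or break.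

How high does the calculation put the barrier for the ring closure and for the insertion of the alkene?

The level is ωB97M-V/def2-TZVP on geometries from B3LYP-D3(BJ)/def2-SVP in the gas phase throughout; the first reaction's barriers are counted from the minimum at the reactant end of the path, the second's from the separated molecules. Temperature 298.15 K; zero-point and thermal terms from a frequency calculation at B3LYP-D3(BJ)/def2-SVP. The first reaction's barrier in kcal/mol: electronic energy 45.7; with zero-point energy 44.8; enthalpy 44.3; free energy (harmonic, 1 atm) 45.9; free energy (low modes after Grimme, 1 M) 45.6. The barrier of the second reaction, kind by kind, in kcal/mol: 43.9 (electronic energy), 45.2 (with zero-point energy), 44.2 (enthalpy), 58.1 (free energy, harmonic, 1 atm), 56.3 (free energy, low modes after Grimme, 1 M). At 298.15 K a move of the standard state from 1 atm to 1 M takes 1.9 kcal/mol (RT ln 24.46) off a free-energy barrier where two molecules become one saddle point, as in the second reaction; where one species goes in, as in the first reaction, it changes nothing. Apart from the standard state, the last step moves the first reaction's barrier by -0.3 and the second's by +0.1 kcal/mol: the low modes' treatment after Grimme.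

With the ring closure set beside the insertion of the alkene, in electronic energy the first reaction's barrier is the higher by 1.8 kcal/mol; in free energy (low modes after Grimme, 1 M) the second reaction's is, by 10.7 kcal/mol: the order has turned round. For the insertion from two partners and the ring closure of one chain, going from enthalpy to free energy (harmonic, 1 atm) moves the second reaction's barrier by +13.9 and the first reaction's by +1.6 kcal/mol: the second reaction's step is the higher by 12.3 kcal/mol. The imine chain is one molecule at the start and one structure when C6-N11 forms: Of the first reaction's step of +1.6 kcal/mol from enthalpy to free energy (harmonic, 1 atm), translation gives 0.0, rotation +0.1, the vibrations +1.5 kcal/mol. Two molecules become one structure when C10-C7 and C8-C2 form: The second reaction: translation +10.7, rotation +5.7, vibrations -2.5 kcal/mol: together the step of +13.9 kcal/mol from enthalpy to free energy (harmonic, 1 atm). With the two partners placed next to the single chain, of the two steps from enthalpy to free energy, the motion of whole molecules (translation and rotation) gives +16.4 in the second reaction and +0.1 kcal/mol in the first reaction: in the second reaction the vibrations give back a part of what the lost motion costs. The step from enthalpy to free energy is the higher for the reaction from two molecules, as in 100 of 100 pairs of this kind. At the saddle point the two partners are one structure: what were free motions of two whole molecules are vibrations of one; that costs entropy, and so free energy at 298.15 K. In both reactions the step that moves the barrier most is the step from enthalpy to free energy (harmonic, 1 atm): +1.6 kcal/mol in the first, +13.9 kcal/mol in the second.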